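`CC(C)O[C@H](C)[CH:4]=[O+:5][BH3-:3]`

Bonds to make and break here, H3-C4 and B3-H3, read straight off `CC(C)O[C@H](C)[CH:4]=[O+:5][BH3-:3]>>CC(C)O[C@H](C)[CH2:4][O:5][BH2:3]`.

As drawn, from left to right, this step is a hydride shift from boron to carbon in the Lewis adduct of a borane and a carbonyl compound.

The reactant is an aldehyde with its oxygen O5 bound to boron: C4 is double-bonded to O5, O5 carries the formal plus charge, and B3, with three hydrogens including H3, carries the formal minus charge. C4 holds one hydrogen of its own and is bonded to a stereocentre carbon bearing a methyl group, a hydrogen and an isopropyl ether oxygen. H3 passes from B3 to C4. C4 then has two hydrogens, and C4-O5 drops to a single bond. In the product, both formal charges are gone: O5 is a neutral oxygen linking C4 and B3, and B3 has two hydrogens and three neighbours.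

Every barrier is taken from the reactant at its lowest located minimum; the geometries are those optimised in the gas phase, and a solvent model enters by single-point energies on them; the level is B3LYP-D3(BJ)/def2-SVP throughout, and the kind of energy is electronic.

This step has a barrier of 18.1 kcal/mol in a conductor-like polarizable continuum model of acetonitrile and one of 18.7 kcal/mol in the SMD (solvation model based on density) continuum model of acetonitrile; that makes a shift of +0.6 kcal/mol.

Taking the 257 counted steps of the class together, the shift of the barrier has +0.6 kcal/mol as its median and +0.3 kcal/mol to +0.8 kcal/mol as the span of eight in ten; this step is one of the counted; it lies within that span.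

With a further step of the class in view, its barrier in the conductor-like model of acetonitrile plus 0.6 kcal/mol stands for the one in the SMD model of acetonitrile, the margin being 0.3 kcal/mol, the farthest that the span runs from its median; such a margin leaves each model's own error aside.

Put to this step, the rule gives 18.1 kcal/mol plus 0.6 kcal/mol, or 18.7 kcal/mol: to the tenth the barrier computed in the SMD model of acetonitrile; had nothing been added, 0.6 kcal/mol would lie between the two.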